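The case discussed here joins ethene, `C=C`, to a three-membered ring, `[H]/N=C1\C(N)N1N`, and its drawn structures already say a good deal. In `[H]/N=[C:9]1\C(N)[N:2]1[NH2:4]` the ring is made of C9, N2 and a carbon that carries an amino group. C9 also carries an exocyclic imine group. N2 carries the amino nitrogen N4, and H4 is one of the hydrogens on N4. The alkene `[CH2:1]=[CH2:5]` has two equivalent methylene ends, C1 and C5, with nothing but hydrogen on them.

The product is the open chain `[H]/N=[C:9](\C(N)/[N:2]=[N:4]/[H])[CH2:5][CH3:1]`. Reading the two sides against each other gives the list of changes. C5-C9 forms, so the imine carbon receives an ethyl chain. C1-H4 forms, which completes the methyl end of that chain. N4-H4 breaks, and C9-N2 breaks, which opens the small ring. N2-N4 rises to a double bond, and C5-C1 drops to a single bond. The reacting atoms C1, C5, C9, N2, N4 and H4 close a ring of six atoms at the transition state.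

Three questions remain open once the structures have been read. Where on the path does the transition state lie? Does the ring opening come at the same point of the path as the transfer of H4, or at another? How high is the barrier?

Two conventions are needed for what follows. On the bonds, by bond order is meant the Wiberg bond order in the IAO basis. On the energies, what follows is electronic energy at B3LYP-D3(BJ)/def2-SVP in the gas phase wherever nothing else is named, with each barrier counted from the complex of the two partners.

The path is followed from the reactant end. On the way up, the things to look at are the ring bond at C9, the contact between C5 and C9, and the place of H4 between N4 and C1. The calculation gives that at 24% of the stretch of the path in which the bonds change the electronic energy at B3LYP-D3(BJ)/def2-SVP in the gas phase is 35.9 kcal/mol above the complex of the two partners, with C1-H4 at 1.98 Å (bond order 0.05), C5-C9 at 2.26 Å (0.16), N4-H4 at 1.03 Å (0.86), C9-N2 at 1.58 Å (0.84).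

The next matter is the position of the summit. According to the calculation, the transition state lies at 48% of the stretch of the path in which the bonds change. Its height comes out as a barrier of 44.6 kcal/mol in electronic energy above the complex of the two partners at B3LYP-D3(BJ)/def2-SVP in the gas phase. On the same geometries the calculation gives a barrier of 52.7 kcal/mol in electronic energy above the complex of the two partners at ωB97M-V/def2-TZVP//B3LYP-D3(BJ)/def2-SVP in the gas phase.

The question of sequence concerns the ring bond and the two bonds to H4. For the ring bond and the new bond to carbon, the calculation finds that along the path C9-N2 changes before C1-H4. For the ring bond and the bond from nitrogen to hydrogen, along the path C9-N2 changes before N4-H4. As to the form of the profile, the path runs in one stage.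

What remains is the product end, where the same four bonds are read again, along with the energy relative to the starting complex. The calculation gives that at 98% of the stretch of the path in which the bonds change the electronic energy at B3LYP-D3(BJ)/def2-SVP in the gas phase is -15.4 kcal/mol above the complex of the two partners, with C1-H4 at 1.09 Å (bond order 0.88), C5-C9 at 1.58 Å (0.98), N4-H4 at 1.78 Å (0.07), C9-N2 at 2.13 Å (0.05).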